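Bonds form and break in two drawings, the first reaction, `N[C:13](=[O:9])[C:8](=[O:14])[CH3:7]>>N[C+:13]([OH:9])[C:8]([O-:14])=[CH2:7]`, and the second reaction, `N[C:3]1([OH:2])OO[C:12](=O)[O:1]1>>N[C:3](OO[C:12](=O)[OH:2])=[O:1]`.

The first reaction has one bond that breaks and one that forms, and both end at the same hydrogen. C7-H7 breaks. O9-H7 forms. The hydrogen H7 thus leaves a carbon and arrives on an oxygen. Between C7 and O9 the drawn chain has two atoms, C8 and C13.

Three other bonds change their order in the same step. C13-O9 drops to a single bond. C8-O14 drops to a single bond. C7-C8 rises to a double bond.

The first reaction starts from a chain of three carbons. C7 is the carbon of a methyl group at one end of it. C8, in the middle, is a ketone carbon with a double bond to O14. C13, at the other end, is an amide carbon with a double bond to O9 and a bond to an amino group. The two carbonyl groups stand directly next to each other, joined by a carbon-carbon bond that stays in place.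

Its product carries several things that the reactant does not have. A hydroxyl group, made of O9 and the former H7, sits on C13. A methylene end, C7, is joined to C8 by a double bond. O14 bears a minus charge and C13 a plus charge, while the reactant is drawn with no formal charges. The amino group stays on C13 throughout.

The second reaction has two bonds that break and one that forms. C12-O1 breaks. C3-O2 breaks. C12-O2 forms. Every one of these joins a carbon to an oxygen. O2 thus passes from C3 to C12, and O1 keeps C3 as its partner. C3-O1 rises to a double bond. At the transition state the reacting atoms form a ring of four atoms.

The second reaction starts from a ring of five atoms. Going round it, C3 is joined to O1, O1 to C12, C12 to a peroxide oxygen, that oxygen to a second peroxide oxygen, and this one back to C3. Outside the ring, C3 carries an amino group and the hydroxyl group of O2. C12 carries a carbonyl oxygen that has no label.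

Its product is an open chain, and the ring is gone. C3 ends as a carbonyl carbon with O1 as its carbonyl oxygen and the amino group still in place. C12 ends with the hydroxyl group of O2 beside its carbonyl oxygen. The peroxide link stays and now joins the two carbons as a bridge in the chain. The hydrogen of the hydroxyl group travels on its oxygen, and neither side of the drawing bears a formal charge.

The two drawings share a few features. Each reactant has an amino group on a carbon that also bears oxygen, and each has a carbonyl group. They part in much else. The first reactant is an open chain of three carbons with two oxygens; the second reactant is a ring with two carbons, five oxygens and a peroxide link. A ring opens in the second reaction, and charges appear in the product of the first reaction. The hydrogens of the first reactant sit on the methyl group and the amino group, those of the second reactant on the amino group and the hydroxyl group.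

Set side by side, one or more of the bonds that form or break in the first reaction end at a hydrogen atom, in the second reaction none does; both start from one molecule and end as one; the two are paired because their electronic barriers lie within 5.0 kcal/mol, their heavy atoms within three, they share no molecule and are not of one class.

Each barrier is counted from the minimum at the reactant end of the path; all stand at ωB97M-V/def2-TZVP on geometries from B3LYP-D3(BJ)/def2-SVP in the gas phase. A frequency calculation at B3LYP-D3(BJ)/def2-SVP gives the zero-point and thermal terms; the temperature is 298.15 K.

From electronic energy to free energy, the first reaction's barrier in kcal/mol reads 48.3 (electronic energy), 46.1 (zero-point energy added), 45.4 (enthalpy), 47.0 (free energy, harmonic, 1 atm), 46.8 (free energy, low modes after Grimme, 1 M).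

From electronic energy to free energy, the second reaction's barrier in kcal/mol reads 50.5 (electronic energy), 49.3 (zero-point energy added), 48.8 (enthalpy), 50.3 (free energy, harmonic, 1 atm), 50.2 (free energy, low modes after Grimme, 1 M).

A move of the standard state from 1 atm to 1 M changes neither free-energy barrier: one species goes in and one saddle point comes out in each reaction. What is left of the last step once the standard state is set aside, -0.2 in the first reaction and -0.1 kcal/mol in the second, is the low modes' treatment after Grimme.

The second reaction's barrier is the higher in both: by 2.2 kcal/mol in electronic energy and by 3.4 kcal/mol in free energy (low modes after Grimme, 1 M), a gap wider by 1.2 kcal/mol. Zero-point energy gives -1.0, the step to enthalpy -0.2, the step to free energy +0.1 and the last step -0.1 kcal/mol to the first reaction's barrier less the second's; a plus raises the first reaction's barrier against the second's. No other step moves the gap as far as zero-point energy does; in 74 of every 100 pairs of this kind (a hydrogen at the changing bonds in one reaction alone; both from one molecule to one) chosen as this one is, computed alike, in which one step leads at all, the same step leads. Zero-point energy shifts the first reaction's barrier by -2.2 and the second reaction's by -1.2 kcal/mol; the lower of the two steps is the first reaction's.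

C7-H7 sits on the methyl group at the end of the drawn chain opposite the amide group.

Counted off the drawings, the first reaction has five bonds to hydrogen at its start and the second three. The first reaction has five modes above 2,500 cm-1 in the reactant and four at the saddle point; the second has three and three; in both the first count equals the number of bonds to hydrogen atoms; C7-H7, the one bond to hydrogen that breaks in the first reaction, stands beside one such mode that is missing at its saddle point; the second reaction has no bond to hydrogen that breaks and keeps every such mode.

Of the two zero-point steps the modes above 2,500 cm-1 give -4.5 in the first reaction and -0.1 kcal/mol in the second, the lower in the first reaction; all other modes together give +2.3 in the first and -1.1 kcal/mol in the second.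

The zero-point step is the lower where a hydrogen is among the atoms whose bonds form or break, as in 79 of 100 pairs of this kind; here every pair of the kind is counted, whichever step leads, and only the two zero-point steps are compared.

In the first reaction one stretch of a bond to hydrogen, a mode above 2,500 cm-1, is there in the reactant and not at the saddle point: that of the bond that breaks; its zero-point energy comes off the barrier; the modes above 2,500 cm-1 put 4.4 kcal/mol between the two zero-point steps, and all other modes together close 3.4 kcal/mol of that gap again.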